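Student: Which groups sit at the reacting atoms of this step, and which bonds differ between its two sides?

Tutor: Start from the groups around the reacting atoms in the drawing, `C[S@@+:2]([CH2-:4])[C@H:6](C)[CH3:8]>>C[S:2][CH3:4].C[CH:6]=[CH2:8]`.

As drawn, from left to right, this step is an alpha',beta elimination of a free sulfonium ylide over five centres, the ylide carbon taking the beta hydrogen, giving an alkene and a sulfide.

The left side is a single molecule. Its sulfur S2 bears a formal positive charge and three carbon groups: a methyl group, the methylene carbon C4 with a formal negative charge, and C6. C6 carries one hydrogen of its own and two methyl groups. One of these methyl groups is C8, and H8 is one of its three hydrogens. The right side is two neutral molecules. One is dimethyl sulfide `C[S:2][CH3:4]`, in which C4 is now a methyl group holding the former H8. The other is propene `[CH2:8]=[CH:6]C`, in which C6 bears the remaining methyl group. The new bond is H8-C4. H8-C8 breaks, C6-S2 breaks, and C8-C6 rises to a double bond.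

By reaction energy is meant the difference between the separate, relaxed molecules of the two sides; one set of geometries, optimised at B3LYP-D3(BJ)/def2-SVP, serves both levels; electronic energies in the gas phase are used throughout.

The reaction energy of this step is -36.3 kcal/mol at B3LYP/def2-SVP, -29.4 kcal/mol at B3LYP-D3(BJ)/def2-SVP: the reaction energy shifts by +6.9 kcal/mol.

Within the class, over 50 counted steps, the median shift is +7.3 kcal/mol, with eight of ten between +5.0 kcal/mol and +9.6 kcal/mol; this step is among those counted and lies inside that span.

For a further step of this class, the class's rule gives that step's reaction energy at B3LYP-D3(BJ)/def2-SVP as the one at B3LYP/def2-SVP plus 7.3 kcal/mol, allowing 2.3 kcal/mol, that span's farthest reach from its median; such a margin covers the move from one level to the other and says nothing of the error left at the second.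

Applied to this step, the rule turns -36.3 kcal/mol into -29.0 kcal/mol (plus 7.3 kcal/mol); the value computed at B3LYP-D3(BJ)/def2-SVP is -29.4 kcal/mol, a gap of 0.4 kcal/mol, inside the margin.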